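I start with the bonds in `COC(=O)C[C:4](C)([CH3:8])[O:1][C:2](SC)=[S:5]>>COC(=O)C[C:4](C)=[CH2:8].CS[C:2](=[O:1])[SH:5]`. H8-S5 has to form. H8-C8 has to break. C4-O1 has to break. That makes one bond made and two broken, and I hold on to those three labels.

Now the left side, atom by atom. C4 carries O1, a methyl group, the carbon C8 and a methylene that leads to the ester group. C8 is itself a methyl carbon, and H8 is one of its hydrogens. O1 links C4 to C2. C2 holds a methylthio group and a double bond to S5. The chain of atoms runs S5, C2, O1, C4, C8, H8.

Now the right side, which has two molecules. One holds C4 and C8, and C4-C8 rises to a double bond. The other holds C2, O1 and S5. O1-C2 rises to a double bond, C2-S5 drops to a single bond, and S5 carries the former H8. The ester group and the methylthio group appear unchanged.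

As drawn, from left to right, this step is a Chugaev elimination.

In the calculation the reacting atoms form a ring of six atoms at the transition state. Two things are open, and I take each where the path reaches it.

Now the path. The setting, unless another is named: electronic energy, B3LYP-D3(BJ)/def2-SVP, the gas phase, with a barrier measured from the minimum at the reactant end of the path. The charges are IAO charges and the bond orders are of Wiberg's kind, in the IAO basis.

I look at H8, at its two partners C8 and S5, and at C4-O1. 1% into the stretch of the path in which the bonds change, the electronic energy at B3LYP-D3(BJ)/def2-SVP in the gas phase stands at 8.6 kcal/mol above the minimum at the reactant end of the path; H8-S5 is 2.30 Å long (bond order 0.04), H8-C8 is 1.09 Å long (0.91), C4-O1 is 1.53 Å long (0.81). I take that as my reference point.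

Do the three bonds change together or one after the other? Along the path C4-O1 changes before H8-S5, and along the path C4-O1 changes before H8-C8. C4-O1 is the bond I watch from here. And how do the two bonds at H8 run against each other? Along the path H8-C8 and H8-S5 change together. I pin that down bond by bond. C4-O1 reaches half of its change at 43% of the stretch of the path in which the bonds change. H8-C8 reaches half of its change at 73% of that stretch. H8-S5 reaches half of its change at 74% of that stretch. Along the path the bonds change in one stage.

Where does the transition state lie? 62% of the stretch of the path in which the bonds change lies before the transition state. How far have the bonds come there? At the transition state the three forming and breaking bonds stand, on average, at 45% of their change in bond order; under 40% counts as early and over 60% as late, so it is central; the per cent of the stretch measures something else, the place on the way. I set C4-O1 beside the two bonds at H8. At the transition state, H8-S5 is less advanced than C4-O1, and C4-O1 is further along than H8-C8 at the transition state.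

How high is the climb? The climb comes out as a barrier that comes to 22.7 kcal/mol in electronic energy above the minimum at the reactant end of the path at B3LYP-D3(BJ)/def2-SVP in the gas phase. Beside it stands a barrier that comes to 29.9 kcal/mol in electronic energy above the minimum at the reactant end of the path at ωB97M-V/def2-TZVP//B3LYP-D3(BJ)/def2-SVP in the gas phase.

I go back to H8-S5, H8-C8 and C4-O1 for the atoms at that point. 62% into the stretch of the path in which the bonds change, the electronic energy at B3LYP-D3(BJ)/def2-SVP in the gas phase stands at 22.7 kcal/mol above the minimum at the reactant end of the path; H8-S5 is 1.92 Å long (bond order 0.25), H8-C8 is 1.20 Å long (0.65), C4-O1 is 2.21 Å long (0.21).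

The path goes on beyond the point at 62% of that stretch: the energy there is still 20.3 kcal/mol above the minimum at the product end of the path. Next comes a reaction energy that comes to 2.4 kcal/mol in electronic energy between the minima at the two ends of the path at B3LYP-D3(BJ)/def2-SVP in the gas phase.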